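One bond has to break in `CC(=O)OCc1ccc([N:8]2[CH2:4][C:7]2(C#N)C#N)cc1>>CC(=O)OCc1ccc([N+:8](=[CH2:4])[C-:7](C#N)C#N)cc1`, and it is C7-C4. No bond forms between atoms that stand apart in the reactant. As drawn, N8-C4 rises to a double bond. The reactant holds a three-membered ring of one nitrogen and two carbons. N8 is the ring nitrogen, and it carries a benzene ring. Opposite N8 on that benzene ring stands a methylene group that carries the acetate ester. C4 is the ring methylene, with two hydrogens and nothing else beyond its ring bonds. C7 carries two cyano groups and no hydrogen. In the drawn product the ring is gone. N8 bears a formal positive charge, C7 bears a formal negative charge, and C4 stands as a methylene end on N8. N8 stays bonded to C7 on both sides of the arrow. The benzene ring, the ester group and both cyano groups are drawn alike on both sides. One molecule goes in and one molecule comes out, with no net formal charge on either side.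

The step drawn here, read from left to right, is a ring opening of an aziridine to an azomethine ylide.

What remains open can only be read off the path, and the path needs its terms. Unless something else is named, an energy here is an electronic energy at B3LYP-D3(BJ)/def2-SVP in the gas phase, and a barrier is counted from the minimum at the reactant end of the path. Throughout, the bond orders are of Wiberg's kind, in the IAO basis.

The stretch to follow is the one in which C7-C4 changes. At what point of that stretch has C7-C4 gone through the middle of its change? C7-C4 is half changed at 58% of the stretch of the path in which the bonds change. Where does the transition state lie? The transition state comes at 64% of that stretch; judged by how far the bond changes have come, the transition state is central. Along the path the bonds change in one stage.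

The bond to read at that point is C7-C4, the ring bond between the methylene carbon and the carbon with the two cyano groups. At 64% of the stretch of the path in which the bonds change the electronic energy at B3LYP-D3(BJ)/def2-SVP in the gas phase is 24.4 kcal/mol above the minimum at the reactant end of the path, with C7-C4 at 2.01 Å (bond order 0.51). How high is the barrier? The calculation gives a 24.4 kcal/mol barrier in electronic energy above the minimum at the reactant end of the path at B3LYP-D3(BJ)/def2-SVP in the gas phase. Beside it stands a 32.5 kcal/mol barrier in electronic energy above the minimum at the reactant end of the path at ωB97M-V/def2-TZVP//B3LYP-D3(BJ)/def2-SVP in the gas phase.

Turn once more to C7-C4. At 97% of the stretch of the path in which the bonds change the electronic energy at B3LYP-D3(BJ)/def2-SVP in the gas phase is 20.3 kcal/mol above the minimum at the reactant end of the path, with C7-C4 at 2.19 Å (bond order 0.28). The point at 97% of that stretch is not the path's end: its energy stands 21.5 kcal/mol above the minimum at the product end of the path. The step comes out with a reaction energy of -1.2 kcal/mol in electronic energy between the minima at the two ends of the path at B3LYP-D3(BJ)/def2-SVP in the gas phase. This step's reaction energy is better taken from ωB97M-V/def2-TZVP, which on the same geometries gives +6.9 kcal/mol. In electronic energy the step is therefore uphill, not downhill.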